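I begin with the forecaster's view. It saw no number of the calculation. It saw the structures, the bonds that change, the level and the medium. I write the reaction down as it stood there: `C[NH:3][CH:6]=O.[H]/N=[CH:7]\[O:4]N>>[H]/N=[CH:7]\[NH:3]C.N[O:4][CH:6]=O`.

I read the left side atom by atom. N3 carries a methyl group and is bonded to C6. C6 also carries the carbonyl oxygen. O4 is bonded to C7 and to an amino nitrogen. C7 is double-bonded to a second nitrogen, which bears a hydrogen. Partner A is `[H]/N=[CH:7]\[O:4]N`, which bears O4 and C7, and partner B is `C[NH:3][CH:6]=O`, which bears N3 and C6.

Now the right side. N3-C7 forms and C6-O4 forms. C7-O4 breaks and N3-C6 breaks. So C6 trades N3 for O4, and C7 trades O4 for N3. The reacting atoms N3, C6, O4 and C7 form a ring of four atoms at the transition state. I commit to that picture and move on.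

The forecaster reasoned that the four bonding orbitals should overlap poorly in so small a ring. It reasoned that N3 should give up part of its conjugation with the carbonyl at C6. It judged that O4 should be a poor nucleophile toward a carbonyl carbon. The forecaster thought the methyl group should help N3 toward C7. It expected the amino group on O4 to weaken the bond from O4 to C7. It reasoned that both effects should soften the cost and should leave it in place. The forecaster judged that this balance should fix its figure for the barrier.

The forecaster reasoned that the gains and losses on the two sides should roughly cancel, so that the transition state should be central. It expected both carbon-oxygen bonds to be long and similar in that ring. It expected the forming C6-O4 to be marginally longer than the breaking C7-O4.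

Now I turn to the calculation. Unless something else is named, an energy here is an electronic energy at M06-2X/def2-TZVP on geometries from B3LYP-D3(BJ)/def2-SVP in the gas phase, and a barrier is counted from the separated molecules. I take the end points of the step before the climb. The two sides differ by a reaction energy in electronic energy between the separate, relaxed molecules of the two sides at M06-2X/def2-TZVP//B3LYP-D3(BJ)/def2-SVP in the gas phase that comes to 2.1 kcal/mol.

Next I split the climb into its parts. The 50.4 kcal/mol of electronic energy to distort partner A, the 23.3 kcal/mol of electronic energy to distort partner B and the electronic interaction energy of -23.4 kcal/mol between them add up to the barrier of 50.3 kcal/mol in electronic energy above the separated molecules at B3LYP-D3(BJ)/def2-SVP in the gas phase. The height I have to settle comes out as a 55.2 kcal/mol barrier in electronic energy above the separated molecules at M06-2X/def2-TZVP//B3LYP-D3(BJ)/def2-SVP in the gas phase. The blind forecast of 45.0 kcal/mol for the barrier in electronic energy above the separated molecules at M06-2X/def2-TZVP//B3LYP-D3(BJ)/def2-SVP in the gas phase was 10.2 kcal/mol too low.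

I look at the frontier orbitals next. The gap from the HOMO of partner B to the LUMO of partner A at B3LYP-D3(BJ)/def2-SVP, 7.8 eV, is smaller than the gap from the HOMO of partner A to the LUMO of partner B at B3LYP-D3(BJ)/def2-SVP, 8.2 eV.

Now the two carbon-oxygen bonds. The breaking one starts from C7-O4 measuring 1.36 Å at the reactant end of the path. In the calculation the stretched bond shows C7-O4 measuring 1.84 Å at the transition state. The forecast of 1.88 Å for C7-O4 was 0.04 Å too long, which counts as a hit.

The new one ends at C6-O4 measuring 1.33 Å at the product end of the path. The optimised structure has C6-O4 measuring 1.78 Å at the transition state. The forecast of 1.95 Å for C6-O4 was 0.17 Å too long. Side by side, C6-O4 at the transition state, 1.78 Å, is shorter than C7-O4, 1.84 Å. The forecast that C6-O4 would be marginally the longer of the two does not hold. The nitrogen side of the ring has N3-C7 measuring 1.74 Å at the transition state and N3-C6 measuring 1.54 Å.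

Lengths alone leave one question open: how far has each bond come? I need a measure for that. Bond orders are Wiberg bond orders in the IAO basis and charges are IAO charges, at B3LYP-D3(BJ)/def2-SVP. I take the forming pair. N3-C7 has covered 49% of the way to its product bond order at the transition state, and C6-O4 has covered 40% of the way to its product bond order. I take the breaking pair. C7-O4 has covered 61% of the way to its product bond order, and N3-C6 has covered 37% of the way to its product bond order. Charge moves between the molecules as well. Partner B has given up 0.14 e of charge at the transition state, and partner A has taken up 0.14 e of charge at the transition state. I write down a synchronicity of 0.88 at the transition state. On average the four forming and breaking bonds stand at 47% of their change in bond order at the transition state. The blind forecast that the transition state would be central holds: this is a central transition state.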